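`c1ccc(O[c:8]2[n:7][n:2][cH:9][n:1][n:5]2)cc1.[CH:11]#[CH:4]`

On the azine ring a phenoxy group sits on C8 and a hydrogen atom on C9, and on the alkyne C11 and C4 each carry one hydrogen atom, in the reaction `c1ccc(O[c:8]2[n:7][n:2][cH:9][n:1][n:5]2)cc1.[CH:11]#[CH:4]>>c1ccc(O[C@:8]23[N:7]=[N:2][C@H:9]([N:1]=[N:5]2)[CH:4]=[CH:11]3)cc1`. As drawn, from left to right, this step is a Diels-Alder reaction of an azine with an alkyne. The azine `c1ccc(O[c:8]2[n:7][n:2][cH:9][n:1][n:5]2)cc1` is a six-membered ring of four nitrogen atoms and two carbon atoms, with C8 and C9 standing opposite each other, and the phenoxy group is attached to C8 through its oxygen atom. The alkyne `[CH:11]#[CH:4]` is acetylene, with a triple bond between C11 and C4. The product `c1ccc(O[C@:8]23[CH:11]=[CH:4][C@H:9]([N:2]=[N:7]2)[N:1]=[N:5]3)cc1` is a single bicyclic molecule in which C8 and C9 are the two bridgeheads, linked by three two-atom bridges. Two bonds form: C8-C11 joins the phenoxy-bearing ring carbon to one alkyne carbon, and C9-C4 joins the hydrogen-bearing ring carbon to the other. C11-C4 drops to a double bond and becomes the carbon bridge. In the former azine ring, C8-N5, C8-N7, N1-C9 and N2-C9 each drop to a single bond. N5-N1 rises to a double bond, as does N7-N2, and these two are the nitrogen bridges. Each bridgehead ends with four single bonds. In this class two molecules become one; a single level serves throughout, B3LYP-D3(BJ)/def2-SVP in the gas phase, for geometries and harmonic frequencies too; the two reaction energies told here are taken between the separate, relaxed molecules of the two sides, as the product side's energy less the reactant side's. The correction of this step is +3.7 kcal/mol: its reaction energy is -39.6 kcal/mol in electronic energy and -35.9 kcal/mol with zero-point energy. The correction is a change in zero-point energy, the energy that every vibration keeps even at absolute zero: where two molecules join, part of their translation and rotation turns into new vibrations, which add to the product side's zero-point energy. For the 30,156 computed steps of whatever class in which two molecules become one, the largest with 28 non-hydrogen atoms, the correction has a median of +4.5 kcal/mol, and four in five lie between +3.4 kcal/mol and +5.6 kcal/mol; where no class is known, the rule by the count of molecules serves: add 4.5 kcal/mol to the electronic reaction energy and keep a margin of 1.1 kcal/mol. That count is mostly of cycloadditions, though, and a whole class of any kind can lie outside its margin. Counting this class alone, 182 steps give a median correction of +3.5 kcal/mol, four in five between +3.0 kcal/mol and +3.9 kcal/mol; the step told here stands inside that range. The class's own rule puts the reaction energy with zero-point energy of a further step of the class at its electronic reaction energy plus 3.5 kcal/mol, margin 0.5 kcal/mol, and at least four in five of the counted corrections lie that near the median; both margins are on the correction between the two kinds of energy, neither on the level's own error. This step by the count of molecules: -35.1 kcal/mol, against -35.9 kcal/mol from the calculation, a gap of 0.8 kcal/mol, inside the count's margin of 1.1 kcal/mol. The class's rule yields -39.6 kcal/mol plus 3.5 kcal/mol, that is -36.1 kcal/mol, and leaves 0.2 kcal/mol to the computed -35.9 kcal/mol: inside the class's margin of 0.5 kcal/mol; the nearer estimate is the class's.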